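Question: for the reaction `[O:6]=[CH2:2].C=C(C)/[CH:9]=[N:5]/[H]>>[OH:6][CH3:2].C=C(C)[C:9]#[N:5]`, what would one forecast from the structures alone for the barrier, for the two partial bonds to H9 and for the position of the transition state, and what does the calculation give?

The forecaster could see the drawn structures, the list of bonds that change, and the method and medium; it could see no number of the calculation. The drawings show this. In the reactant `[H]/[N:5]=[CH:9]/C(=C)C` the hydrogen H9 sits on C9 and the hydrogen H5 sits on N5. In the reactant `[CH2:2]=[O:6]` C2 and O6 share a double bond. In the product `[CH3:2][OH:6]` the former H9 is bonded to C2 and the former H5 to O6. So C2-H9 forms and O6-H5 forms, while H9-C9 breaks and H5-N5 breaks. The other product is `C=C(C)C#N`. The reacting atoms make a ring of six atoms at the saddle point.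

On the barrier, the forecaster reasoned that the hydride-like shift of H9 between the two carbons would be the hard part. It thought that the bond of H9 to the unsaturated carbon C9 was fairly strong. Against this, the forecaster argued that the carbonyl carbon should accept H9 readily, and that the functional should give rather low barriers for transfers of this kind. It expected counting from separate reactants to bring the figure down further. On the geometry, the forecaster assumed that the two sides would be close in energy, so that H9 should sit roughly in the middle between C9 and C2. It expected a slight release of energy to leave H9 somewhat closer to C9 than to C2. The forecaster judged that neither partial bond would dominate, so that the transition state should be called central.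

The RGD1 data set gives the saddle point and the energies: electronic energies at B3LYP-D3/TZVP in the gas phase, each side as the set optimised it, each molecule on its own. Ours, on the set's geometries, are the bond orders (Wiberg, IAO basis) and the IAO charges, at B3LYP-D3(BJ)/def2-SVP. The set assigned the saddle point to this reaction with a trained classifier, and it reports no path followed from it at a DFT level.

At the saddle point the optimised structure has a C2-H9 distance of 1.35 Å at the transition state. For this forming bond, the forecast of 1.40 Å for C2-H9 came out 0.05 Å too long, which counts as a hit. Its counterpart on the imine side shows an H9-C9 distance of 1.37 Å. The forecast of 1.31 Å for H9-C9 came out 0.06 Å too short, which counts as a hit. The other hydrogen is found with an O6-H5 distance of 1.27 Å and an H5-N5 distance of 1.21 Å.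

How far has each bond to H9 changed? C2-H9 has made 51% of its change in bond order, and H9-C9 has made 53% of its change in bond order. H9-C9 and C2-H9 are about equally far along at the transition state. For the bonds to H5, O6-H5 has made 42% of its change in bond order at the transition state, and H5-N5 has made 43% of its change in bond order. The four forming and breaking bonds have made 47% of their change in bond order on average. As to where the saddle point lies, the blind forecast that the transition state would be central holds: the saddle point is central.

Now the energies. Between the two sides the data set has a reaction energy that comes to -9.6 kcal/mol. At this level, for the separate molecules, that is further downhill than the forecaster's guess that the two sides would be close in energy. The way back meets a reverse barrier above the separate products that comes to 36.0 kcal/mol. In the forward direction the calculation finds a barrier of 26.4 kcal/mol above the separate reactants. On that height, the blind forecast of 26.0 kcal/mol for the barrier came out 0.4 kcal/mol too low, which counts as a hit.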